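Start with the drawing, before any energy: `C[CH:6]=[N+:9]=[N-:2].CCO[C:1]#[CH:3]>>CCO[C:1]1=[CH:3][N:2]=[N:9][C@@H:6]1C`. What sits on the reacting atoms? C1 of the alkyne carries the ethoxy group, and C3 carries a hydrogen. C6 of the diazo unit carries a hydrogen and a methyl group, while N9 and N2 carry no group at all. Two bonds form, C6-C1 and N2-C3, and a five-membered ring closes. C6-N9 drops to a single bond, and C1-C3 drops to a double bond.

Now make one change: put an acetyl group where the methyl group was. The diazo partner is then `CC(=O)[CH:6]=[N+:9]=[N-:2]`. The alkyne stays as it was, and the group that varies stands on C6, an atom that forms a new bond.

What would you guess from the structures alone? The forecaster reasoned that the ether oxygen would push electron density onto C3. It reasoned that the diazo unit would then act as the electron acceptor. The forecaster expected the acetyl group to lower the empty orbital of that unit. It thought the methyl group would make the unit a better donor, and it judged that role to be the wrong one against this alkyne. The forecaster argued that the orbital match would outweigh any cost of conjugation. It concluded that the acetyl member would have the lower barrier, and it guessed the size of the gap.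

Here the level is ωB97M-V/def2-TZVP//B3LYP-D3(BJ)/def2-SVP in the gas phase, energies are told in electronic energy and a barrier is measured from the separated molecules, save where something else is named. The blind forecast that the acetyl member would have the lower barrier does not hold: the barrier in electronic energy above the separated molecules at ωB97M-V/def2-TZVP//B3LYP-D3(BJ)/def2-SVP in the gas phase for the acetyl member, 19.2 kcal/mol, is higher than that for the methyl member, 12.5 kcal/mol. Concerning the size of the gap, the blind forecast of 3.0 kcal/mol for the gap by which the acetyl member would lie below the other, both barriers taken in electronic energy above the separated molecules at ωB97M-V/def2-TZVP//B3LYP-D3(BJ)/def2-SVP in the gas phase, came out 9.7 kcal/mol too large. So what does the swap on C6 do to the barrier? The barrier in electronic energy above the separated molecules at ωB97M-V/def2-TZVP//B3LYP-D3(BJ)/def2-SVP in the gas phase of the acetyl member lies 6.7 kcal/mol above that of the methyl member. Beside it stands a second pair of barriers: the barrier in electronic energy above the separated molecules at B3LYP-D3(BJ)/def2-SVP in the gas phase for the acetyl member, 15.0 kcal/mol, is higher than that for the methyl member, 9.6 kcal/mol. And where does the step end? The reaction energy in electronic energy between the separate, relaxed molecules of the two sides at ωB97M-V/def2-TZVP//B3LYP-D3(BJ)/def2-SVP in the gas phase for the acetyl member, -56.1 kcal/mol, is higher than that for the methyl member, -68.4 kcal/mol.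

Now put the two transition states side by side. By bond order is meant the Wiberg bond order in the IAO basis, by charge the IAO charge, at B3LYP-D3(BJ)/def2-SVP. The transition state is early in both members. Take C6-C1, the new bond on the changed carbon. The two members are about the same in the share of its change in bond order that C6-C1 has made and the charge on C1, all at the transition state. On C6 itself, the charge on C6 at the transition state of the acetyl member, -0.19 e, is more negative than that at the transition state of the methyl member, -0.13 e. Then comes N2-C3, the other new bond. N2-C3 has made 19% of its change in bond order at the transition state of the methyl member, while N2-C3 has made 24% of its change in bond order at the transition state of the acetyl member. What sits on the terminal nitrogen? At N2, the charge on N2 at the transition state of the acetyl member, -0.03 e, is more positive than that at the transition state of the methyl member, -0.09 e. Does the charge on N2 go along with the barrier here?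

In this pair the lower barrier in electronic energy above the separated molecules at ωB97M-V/def2-TZVP//B3LYP-D3(BJ)/def2-SVP in the gas phase goes with the more negative charge on N2 at the transition state.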